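Question: how high is the barrier of the step `C=CC[N+:1](=[CH2:8])[O-:6].C1CC1[CH:4]=[CH2:2]>>C=CC[N:1]1[CH2:8][CH2:2][C@H:4](C2CC2)[O:6]1`, and on what does the quoted figure depend?

Start from the drawing. In `C=CC[N+:1](=[CH2:8])[O-:6]` the reacting unit is C8, N1 and O6. C8 is a bare methylene end, N1 carries an allyl group and a formal positive charge, and O6 carries the formal negative charge. In `C1CC1[CH:4]=[CH2:2]` the terminal methylene C2 is doubly bonded to C4, and C4 bears a cyclopropyl ring. The bond C8-C2 forms and the bond O6-C4 forms, while C8-N1 drops to a single bond and C2-C4 drops to a single bond. The product `C=CCN1CC[C@H](C2CC2)O1` holds a new ring of five atoms, with the cyclopropyl group on the carbon next to oxygen. At the exo transition state the reacting atoms form a ring of five atoms.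

The forecaster reasoned that the groups near the reacting atoms are mild. It reasoned that the unsubstituted C8 should leave the approach open, and that the cyclopropyl group would ease the addition only slightly. With no strong charge transfer to help, the forecaster expected the ordinary barrier of an unactivated addition of this type. For the reaction energy the forecaster argued that trading two pi bonds for two sigma bonds in an unstrained ring should release much energy, and that a weak nitrogen-oxygen link would take some of it back.

A convention comes before any energy: unless something else is named, an energy here is an electronic energy at ωB97M-V/def2-TZVP on geometries from B3LYP-D3(BJ)/def2-SVP in the gas phase, and a barrier is counted from the separated molecules. For this saddle point the calculation gives an 11.5 kcal/mol barrier in electronic energy above the separated molecules at ωB97M-V/def2-TZVP//B3LYP-D3(BJ)/def2-SVP in the gas phase. The blind forecast of 15.0 kcal/mol for the barrier in electronic energy above the separated molecules at ωB97M-V/def2-TZVP//B3LYP-D3(BJ)/def2-SVP in the gas phase came out 3.5 kcal/mol too high. On the energy of the whole step, the blind forecast of -26.0 kcal/mol for the reaction energy in electronic energy between the separate, relaxed molecules of the two sides at ωB97M-V/def2-TZVP//B3LYP-D3(BJ)/def2-SVP in the gas phase came out 10.3 kcal/mol too high.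

Now the kind of energy. With vibrations at absolute zero included, going from electronic energy to electronic energy with zero-point energy at B3LYP-D3(BJ)/def2-SVP in the gas phase raises the barrier, counted from the separated molecules, by 1.4 kcal/mol. Next, going from electronic energy to enthalpy at B3LYP-D3(BJ)/def2-SVP in the gas phase moves the barrier, counted from the separated molecules, by 0.8 kcal/mol, which counts as about the same. The free energy of activation is the difference in Gibbs energy between the transition state and the chosen starting point, and it is the quantity that enters a rate expression. Here the computed value is a 25.4 kcal/mol barrier in free energy (harmonic, 1 atm) above the separated molecules at ωB97M-V/def2-TZVP//B3LYP-D3(BJ)/def2-SVP in the gas phase. Treating the low modes after Grimme leads to a 26.2 kcal/mol barrier in free energy (low modes after Grimme, 1 atm) above the separated molecules at ωB97M-V/def2-TZVP//B3LYP-D3(BJ)/def2-SVP in the gas phase. Changing the standard state of the harmonic value leads to a 23.5 kcal/mol barrier in free energy (harmonic, 1 M) above the separated molecules at ωB97M-V/def2-TZVP//B3LYP-D3(BJ)/def2-SVP in the gas phase.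

Finally the starting point of the count. The two partners form a complex on their way to the saddle point, and from there the climb is a 16.7 kcal/mol barrier in electronic energy above the complex of the two partners at ωB97M-V/def2-TZVP//B3LYP-D3(BJ)/def2-SVP in the gas phase. In free energy the same zero yields a 19.5 kcal/mol barrier in free energy (harmonic, 1 atm) above the complex of the two partners at ωB97M-V/def2-TZVP//B3LYP-D3(BJ)/def2-SVP in the gas phase. At the level of the geometries, counted from the complex of the two partners the barrier in electronic energy at B3LYP-D3(BJ)/def2-SVP in the gas phase is 7.8 kcal/mol higher than counted from the separated molecules. The depth of the complex is no sharp number here: in a double-zeta basis close partners borrow each other's basis functions, and that lowers both the complex and the transition state by a few kcal/mol against the separated molecules.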